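`COC(=O)[CH:6]=[N+:1]=[N-:7].COC(=O)C[C:9]#[CH:4]>>COC(=O)C[C:9]1=[CH:4][N:7]=[N:1][C@@H:6]1C(=O)OC`

`C[CH:6]=[N+:1]=[N-:7].COC(=O)C[C:9]#[CH:4]>>COC(=O)C[C:9]1=[CH:4][N:7]=[N:1][C@@H:6]1C`

The two reactions drawn here belong to one class: read from left to right, each is a 1,3-dipolar cycloaddition of a diazo compound to an alkyne.

Same in the methoxycarbonyl member and the methyl member: the alkyne partner. Its triple bond runs between C9 and C4. C4 is the terminal carbon and holds a hydrogen; C9 holds a methylene carrying a methyl ester. The other partner is the diazo compound, a chain of C6, N1 and N7 with a positive formal charge on N1 and a negative one on N7. C6 holds a hydrogen and the varied group.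

Two bonds form in each reaction: C6-C9 and N7-C4. No bond breaks as drawn. C6-N1 drops to a single bond, and C9-C4 drops to a double bond.

The one change between the members is the group on C6: a methoxycarbonyl group in the methoxycarbonyl member, a methyl group in the methyl member. That group sits directly on a reacting atom: C6 is one end of the new bond C6-C9.

Each product is a neutral five-membered ring of C9, C4, N7, N1 and C6, with double bonds between C9 and C4 and between N7 and N1. In the ring, C6 holds its hydrogen and the varied group, and C9 holds the methylene with its ester.

Electronic energy and the level B3LYP-D3(BJ)/def2-SVP apply to every barrier here; one set of geometries, from the gas phase, serves both media; at 1.0 kcal/mol or less a gap counts as too close to call; either member's barrier starts from the separated molecules.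

The methoxycarbonyl member comes to a barrier of 11.6 kcal/mol in the gas phase, the methyl member to one of 9.4 kcal/mol; between the two lies a gap of 2.2 kcal/mol, the methyl member being the lower.

The methoxycarbonyl member's barrier stands at 15.3 kcal/mol and the methyl member's at 12.7 kcal/mol in a conductor-like polarizable continuum model of acetonitrile: the methyl member has the lower barrier, by 2.6 kcal/mol.

The barriers move by +3.7 kcal/mol for the methoxycarbonyl member and by +3.3 kcal/mol for the methyl member between the gas phase and the conductor-like model of acetonitrile; with its sign, as the methyl member's barrier less the methoxycarbonyl member's, the gap reads -2.2 kcal/mol and then -2.6 kcal/mol: a move of 0.4 kcal/mol.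

Over 326 counted pairs, made of 312 reactions of this class, by size, the median move is 1.5 kcal/mol for a barrier and 0.6 kcal/mol for a gap, and eight gaps of ten move by 1.4 kcal/mol or less; 225 of the pairs have a gap that is called in the gas phase: in the conductor-like model of acetonitrile the order is kept in 203 of these, turned round in 1 and too close to call in 21; the count takes in this pair too.

When a further pair of the class is taken up, what the gap is in the gas phase serves as the estimate in the conductor-like model of acetonitrile, and eight of ten stay within 1.4 kcal/mol of that; a barrier by itself moves by 1.5 kcal/mol in the median, at least twice as far as a gap (0.6 kcal/mol); none of these numbers says how accurate the continuum model is.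

For this pair the gap's move is 0.4 kcal/mol: within the 1.4 kcal/mol that covers eight cases of ten; the pair's order holds: the methyl member has the lower barrier in the gas phase and in the conductor-like model of acetonitrile.

How often such an estimate holds was counted on some computed cases of the class; for further cases it may hold less often.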